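Question: follow the reaction `O=[N+]([O-])c1cccc([C:1]#[N+:8][O-:6])c1.C[C:4]#[C:5]Br>>C[c:4]1[o:6][n:8][c:1](-c2cccc([N+](=O)[O-])c2)[c:5]1Br` from its reactant end to its product end, naming the bonds that change and the place of the transition state.

Answer: begin with the two reactants as drawn. In the reactant with the nitro group, C1 carries a benzene ring, and that ring bears the nitro group meta to C1. C1 has a triple bond to N8, and N8 is bonded in turn to O6, which has no other bond. N8 carries a formal positive charge and O6 a formal negative charge, so the chain of three atoms ends in C1 and O6. In the other reactant, C4 and C5 are joined by a triple bond. C4 carries a methyl group and C5 a bromine atom, so each end of the alkyne bears one group and no hydrogen. The nitro group takes no part in the drawn change: its atoms carry no labels.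

The product as drawn contains a five-membered ring of one oxygen, one nitrogen and three carbons. Which carbon of the alkyne meets which end of the chain is given by the labels: two bonds form, C1-C5 and O6-C4. The bromine-bearing carbon thus stands next to the carbon with the benzene ring, and the methyl-bearing carbon stands next to oxygen. Every atom on the left of the arrow reappears on the right. C1-N8 and C5-C4 are the triple bonds of the left side.

The step drawn here, read from left to right, is a 1,3-dipolar cycloaddition of a nitrile oxide to an alkyne.

For what comes next, here the level is B3LYP-D3(BJ)/def2-SVP in the gas phase, energies are told in electronic energy and a barrier is measured from the complex of the two partners, save where something else is named. As for the bonds, by bond order is meant the Wiberg bond order in the IAO basis, by charge the IAO charge.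

The pairs to watch along the path are C1 with C5 and O6 with C4: the point at 1% of the stretch of the path in which the bonds change has an electronic energy at B3LYP-D3(BJ)/def2-SVP in the gas phase of 14.4 kcal/mol above the complex of the two partners, with 2.57 Å for C1-C5 (bond order 0.07), 2.52 Å for O6-C4 (0.06).

Where on the stretch does the transition state lie? The transition state lies at 23% of the stretch of the path in which the bonds change.

How high does it stand above the complex? The calculation gives a barrier of 19.0 kcal/mol above the complex of the two partners, in electronic energy at B3LYP-D3(BJ)/def2-SVP in the gas phase. Beside it stands a barrier of 20.9 kcal/mol above the complex of the two partners, in electronic energy at ωB97M-V/def2-TZVP//B3LYP-D3(BJ)/def2-SVP in the gas phase.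

Does the transition state count as early or late? Early or late is judged here by the bond orders: on average the two forming bonds have come 18% of their way at the transition state (early under 40%, late over 60%), which makes it early; the place on the way, in per cent of the stretch, is a second measure.

Along the path the bonds change in one stage.

The same two pairs, C1 with C5 and O6 with C4, come up again at the next point: the point at 49% of the stretch of the path in which the bonds change has an electronic energy at B3LYP-D3(BJ)/def2-SVP in the gas phase of 6.5 kcal/mol above the complex of the two partners, with 1.93 Å for C1-C5 (bond order 0.66), 2.08 Å for O6-C4 (0.47).

At 49% of that stretch the path is not yet at its end: the energy there lies 83.5 kcal/mol above the minimum at the product end of the path. The step has a reaction energy of -77.0 kcal/mol between the minima at the two ends of the path, in electronic energy at B3LYP-D3(BJ)/def2-SVP in the gas phase.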